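`C[C:5](/[N:8]=[CH:9]/N)=[CH:4]/O`

As drawn, the chain C4, C5, N8, C9 carries a hydroxyl group and a hydrogen on C4, a methyl group on C5, and an amino group and a hydrogen on C9: `C[C:5](/[N:8]=[CH:9]/N)=[CH:4]/O>>C[C:5]1=[N:8][CH:9](N)[CH:4]1O`. In this step a carbon-carbon bond forms, a carbon-nitrogen single bond becomes a double bond, a carbon-carbon double bond becomes a single bond and a carbon-nitrogen double bond becomes a single bond; the steps of its class, steps that start from one molecule, taken from a public data set and computed anew, all share this pattern of bonds between the same elements. Membership goes by the changing bonds and by which of them share an atom, not by what else the molecule bears; the largest member has 10 non-hydrogen atoms. The reactant is an open chain with two double bonds, C5-C4 and C9-N8, linked through the single bond C5-N8. C5 is the branch point of the chain, bonded to C4, N8 and the methyl carbon. C9 is an amidine carbon, bonded to N8 and to the amino nitrogen. The two chain ends, C4 and C9, stand unbonded in the reactant, and they are the atoms of the new bond: C4-C9 forms. C5-C4 drops to a single bond, C5-N8 rises to a double bond, and C9-N8 drops to a single bond. At the saddle point C4, C5, N8 and C9 form a ring of four atoms. The product holds a four-membered ring closed by C4-C9, with C5-N8 as its one double bond: C4 and C9 are now saturated ring carbons, C4 bearing the hydroxyl group and C9 the amino group, each with one hydrogen, while N8 bears no hydrogen and C5 the methyl group. The two barriers told here count from the minimum at the reactant end of the path; in this class one molecule passes through the saddle point; all at B3LYP-D3(BJ)/def2-SVP in the gas phase, the geometries and harmonic frequencies too. A barrier with zero-point energy is the electronic barrier plus the change in the energy that vibrations retain at absolute zero. A correction of -1.0 kcal/mol leads from this step's barrier of 44.9 kcal/mol in electronic energy to 43.9 kcal/mol with zero-point energy. 190 of this class's steps give a median correction of -0.9 kcal/mol; their middle four fifths span -1.7 kcal/mol to -0.4 kcal/mol; the step told here lies inside that range. With 0.9 kcal/mol taken off, the electronic barrier met the barrier with zero-point energy within 0.8 kcal/mol in at least four of five counted steps; the same serves for a further step of the class. For this step the median correction gives 44.0 kcal/mol, the computed barrier 43.9 kcal/mol: a gap of 0.1 kcal/mol, inside the margin.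

How often such an estimate holds was counted on some computed cases of the class; for further cases it may hold less often.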